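`CN1C(=O)[C@H]2[C@@H](c3cc[c:5]([Br:2])cc3)N(C)O[C@H]2C1=O.[Cu:4]<-1([N:1]2C(=[O:6])CCC2)<-[NH:3](CC[NH]1C)C`

Look first at the groups that sit next to the copper, Cu4, in this catalytic step: `CN1C(=O)[C@H]2[C@@H](c3cc[c:5]([Br:2])cc3)N(C)O[C@H]2C1=O.[Cu:4]<-1([N:1]2C(=[O:6])CCC2)<-[NH:3](CC[NH]1C)C>>[Cu:4]<-1([c:5]2ccc(cc2)[C@H]2N(C)O[C@H]3C(N(C)C([C@@H]23)=O)=O)([N:1]2C(=[O:6])CCC2)(<-[NH:3](CC[NH]1C)C)[Br:2]`. At the start Cu4 bears dimethylethylenediamine and a deprotonated pyrrolidinone. N1 is the ring nitrogen of the five-membered lactam, with the carbonyl oxygen O6 on the neighbouring ring carbon, and H3 sits on an amine nitrogen of the diamine. A neural network potential named OrbMol v2 produced the energies and geometries. Arrows in the drawing mark ligands that give both electrons of the bond. The other partner carries Br2 on C5 of a benzene ring, and that ring hangs on a fused pair of five-membered rings, an imide and a ring with a nitrogen-oxygen bond. The two molecules lie together as one complex at the start. The aryl halide is not yet bound to Cu4 at the start, and its approach is part of the climb. The step is the cleavage of an aryl-halogen bond at a neutral copper complex, an oxidative addition. As drawn, Cu4-C5 and Cu4-Br2 form, and C5-Br2 breaks. All three points were computed with paired spins, as a singlet.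

The drawing leaves several things open. How far has Br2 left C5 at the saddle point, and how much of the new copper bonds is already in place? Does N1 stay on Cu4 through the step? Does H3 reach O6 on the way? What happens to the angles at Cu4? Take the bonds first, then the contact, then the angles. C5-Br2 is 1.90 Å before the step, 2.29 Å in the transition state and 3.13 Å after the step. Cu4-C5 passes from 2.00 Å at the saddle point to 1.90 Å after the step. Cu4-Br2 moves from 2.35 Å at the saddle to 2.38 Å after the step. Cu4-N1 is 1.99 Å at the transition state and 1.89 Å after the step. The contact H3···O6 goes from 3.2 Å before the step to 1.8 Å at the saddle and to 2.0 Å after the step. At the transition state the angle C5-Cu4-Br2 is 63°, after the step 93°. The angle N1-Cu4-C5 moves from 92° in the transition structure to 80° after the step.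

And what does the climb cost? OrbMol v2 aims to copy ωB97M-V/def2-TZVPD, and a small network taught at this level on similar steps corrected the electronic energies. Zero-point energy is left out of the electronic energies. Barriers count from the starting form, as gas-phase electronic energy. The step carries a barrier of 19.0 kcal/mol. The start is one located arrangement of the partners, in one conformer, which need not be the lowest. The end lies 8.2 kcal/mol above the start. Just this one step of the cycle was calculated.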